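`O=[c:9]1[o:3][n:8][c:4](-[c:1]2ccc(-c3ccncc3)nc2)[o:5]1`

Look at the bonds that have to be made and broken here, C1-N8, C1-C4, N8-O3 and C9-O5, and read them off the reaction as you see it drawn: `O=[c:9]1[o:3][n:8][c:4](-[c:1]2ccc(-c3ccncc3)nc2)[o:5]1>>O=[C:9]=[O:3].c1cc(-c2cc[c:1]([N:8]=[C:4]=[O:5])cn2)ccn1`. The step drawn here, read from left to right, is a loss of carbon dioxide from a dioxazolone to an isocyanate (the Lossen type).

What do you have on the left? One molecule with three rings. The five-membered ring runs through C9, O3, N8, C4 and O5 and back to C9. C9 stands between the two ring oxygens, O3 and O5, and carries a carbonyl oxygen outside the ring. N8 stands between O3 and C4 and bears nothing outside the ring. C4 stands between N8 and O5 and carries a pyridine ring through C1. In that pyridine ring, C1 and the ring nitrogen have one carbon between them, and the carbon opposite C1 bears a second pyridine ring, joined through the carbon opposite its own nitrogen.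

Now, what has to happen at each atom? C1-C4 breaks and C1-N8 forms, so the pyridine ring passes from carbon to nitrogen. N8-O3 breaks on one side of the five-membered ring and C9-O5 breaks on the other, which cuts that ring into two pieces. How many molecules do you have on the right? Two. O3-C9 rises to a double bond, and C9, with its carbonyl oxygen, now bears two double bonds: that is carbon dioxide. C4-O5 rises to a double bond, and C4 now bears only N8 and O5, while N8 bears C1 and C4: that is the isocyanate.

Barriers from the reactant at its lowest located minimum, in electronic energy, in the gas phase, on geometries optimised at B3LYP-D3(BJ)/def2-SVP. 42.3 kcal/mol at B3LYP-D3(BJ)/def2-SVP, 44.9 kcal/mol at ωB97M-V/def2-TZVP: this step's barrier moves by +2.6 kcal/mol between the two. In its class, 132 steps computed alike, the same change comes to +3.4 kcal/mol in the median and to between +2.7 kcal/mol and +4.7 kcal/mol in eight of ten: this step lies under the lower end of that span. In eight of ten or more of these steps the class's median, added to the barrier at B3LYP-D3(BJ)/def2-SVP, gave the barrier at ωB97M-V/def2-TZVP to within 1.3 kcal/mol: on a next step of the class computed alike allow for that much. For this step the sum is 45.7 kcal/mol and the barrier at ωB97M-V/def2-TZVP 44.9 kcal/mol: 0.8 kcal/mol apart, within the allowance.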